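`O=[c:6]1[o:7][n:3][c:1](-[c:5]2ccc(C3CCCC3)s2)[o:2]1`

Read round the five-membered ring of the reactant, the atoms are C1, O2, C6, O7 and N3. C6 carries an exocyclic carbonyl oxygen and stands between two ring oxygens, O2 and O7. N3 is joined to O7 on one side and to C1 on the other. C1 bears a thiophene ring through C5, the thiophene carbon next to sulfur, and the other carbon next to that sulfur carries a cyclopentyl group. The step is drawn as `O=[c:6]1[o:7][n:3][c:1](-[c:5]2ccc(C3CCCC3)s2)[o:2]1>>O=[C:6]=[O:7].c1c[c:5]([N:3]=[C:1]=[O:2])sc1C1CCCC1`. The step drawn here, read from left to right, is a loss of carbon dioxide from a dioxazolone to an isocyanate (the Lossen type). In the drawing, C5-C1, N3-O7 and C6-O2 break, while C5-N3 forms, so the thienyl group moves from C1 to N3. C1-O2 rises to a double bond, and so does O7-C6, so C6 departs with its two oxygens as carbon dioxide.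

The forecaster pictured one concerted event in which the thienyl group migrates as the nitrogen loses its oxygen. It reasoned that the ring and its weak nitrogen-oxygen bond made the reactant a loaded spring. The forecaster argued that the migrating thienyl group should feed electron density to nitrogen as that bond cleaves, easing the transition state. Breaking three bonds in concert should still exact a price, and the forecaster expected heating to be needed for decomposition. The forecaster expected the reaction to release energy, since two very stable products would replace a ring with a weak nitrogen-oxygen single bond.

Unless the sentence names something else, read every energy as electronic energy at ωB97M-V/def2-TZVP on geometries from B3LYP-D3(BJ)/def2-SVP in the gas phase and every barrier as measured from the reactant at its lowest located minimum. For this saddle point the calculation finds a 44.0 kcal/mol barrier in electronic energy above the reactant at its lowest located minimum at ωB97M-V/def2-TZVP//B3LYP-D3(BJ)/def2-SVP in the gas phase. The blind forecast of 31.0 kcal/mol for the barrier in electronic energy above the reactant at its lowest located minimum at ωB97M-V/def2-TZVP//B3LYP-D3(BJ)/def2-SVP in the gas phase lies 13.0 kcal/mol under the calculated value.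

The next variable is the level applied to the same structures, and the barrier in electronic energy above the reactant at its lowest located minimum in the gas phase, always with the saddle point and the minima on both sides as optimised at B3LYP-D3(BJ)/def2-SVP, comes to 40.3 kcal/mol at B3LYP-D3(BJ)/def2-SVP, 47.6 kcal/mol at PBE0-D3(BJ)/def2-SVP, 48.0 kcal/mol at ωB97X-D/def2-SVP, 44.9 kcal/mol at ωB97X-D/def2-TZVP and 44.0 kcal/mol at ωB97M-V/def2-TZVP. Taken against the geometry's own level, from B3LYP-D3(BJ)/def2-SVP to PBE0-D3(BJ)/def2-SVP//B3LYP-D3(BJ)/def2-SVP the barrier, counted from the reactant at its lowest located minimum, rises by 7.3 kcal/mol; both barriers are in electronic energy in the gas phase. In the second comparison, from B3LYP-D3(BJ)/def2-SVP to ωB97X-D/def2-SVP//B3LYP-D3(BJ)/def2-SVP the barrier, counted from the reactant at its lowest located minimum, rises by 7.7 kcal/mol; both barriers are in electronic energy in the gas phase. In the third, from B3LYP-D3(BJ)/def2-SVP to ωB97X-D/def2-TZVP//B3LYP-D3(BJ)/def2-SVP the barrier, counted from the reactant at its lowest located minimum, rises by 4.6 kcal/mol; both barriers are in electronic energy in the gas phase.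

The barrier, counted from the reactant at its lowest located minimum, falls by 1.1 kcal/mol on the way from the gas phase into a conductor-like polarizable continuum model of acetonitrile, at B3LYP-D3(BJ)/def2-SVP, in electronic energy, and the barrier, counted from the reactant at its lowest located minimum, falls by 1.2 kcal/mol on the way from the gas phase into the SMD (solvation model based on density) continuum model of acetonitrile, at B3LYP-D3(BJ)/def2-SVP, in electronic energy. The barrier, counted from the reactant at its lowest located minimum, moves by 0.5 kcal/mol on the way from the gas phase into a conductor-like polarizable continuum model of toluene, at B3LYP-D3(BJ)/def2-SVP, in electronic energy: the two values count as about the same, and the barrier, counted from the reactant at its lowest located minimum, moves by 0.7 kcal/mol on the way from the gas phase into the SMD (solvation model based on density) continuum model of toluene, at B3LYP-D3(BJ)/def2-SVP, in electronic energy: the two values count as about the same.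

The step leads on to the products. The path shows a -38.0 kcal/mol reaction energy in electronic energy between the minima at the two ends of the path at ωB97M-V/def2-TZVP//B3LYP-D3(BJ)/def2-SVP in the gas phase. The geometry's own level gives a -43.4 kcal/mol reaction energy in electronic energy between the minima at the two ends of the path at B3LYP-D3(BJ)/def2-SVP in the gas phase. The step also has a -34.9 kcal/mol reaction energy in electronic energy between the separate, relaxed molecules of the two sides at ωB97M-V/def2-TZVP//B3LYP-D3(BJ)/def2-SVP in the gas phase. The blind forecast of -57.0 kcal/mol for the reaction energy in electronic energy between the separate, relaxed molecules of the two sides at ωB97M-V/def2-TZVP//B3LYP-D3(BJ)/def2-SVP in the gas phase lies 22.1 kcal/mol under the calculated value.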